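The ring in which the bonds change has five atoms at the saddle point, and the reaction as drawn names them: `Clc1ccccc1[C:9]#[N+:4][O-:2].CC(=O)[C:7]#[CH:1]>>CC(=O)[c:7]1[c:9](-c2ccccc2Cl)[n:4][o:2][cH:1]1`. Read around, they are C9, N4, O2, C1 and C7. As drawn, from left to right, this step is a 1,3-dipolar cycloaddition of a nitrile oxide to an alkyne.

In `[O-:2][N+:4]#[C:9]c1ccccc1Cl`, C9 carries the chlorophenyl ring and is joined to N4, which carries the positive formal charge and is joined to O2, which carries the negative one. In `[CH:1]#[C:7]C(C)=O`, C7 carries the acetyl group and C1 is the terminal carbon with its hydrogen. Two bonds form: C9-C7 and O2-C1. In `CC(=O)[c:7]1[cH:1][o:2][n:4][c:9]1-c1ccccc1Cl` the carbon with the acetyl group is therefore bonded to the carbon with the chlorophenyl ring, and C1 keeps its hydrogen.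

The saddle point and the minima on both sides were optimised at B3LYP-D3(BJ)/def2-SVP, and every other level here is a single point on those geometries. How high is the barrier of this one step, and how far does the number differ from level to level while the structures stay the same? Does the same question arise for the reaction energy?

Unless something else is named, an energy here is an electronic energy at B3LYP-D3(BJ)/def2-SVP in the gas phase and a barrier is counted from the separated molecules. At the geometry's own level, the calculation finds a barrier of 5.6 kcal/mol above the separated molecules, in electronic energy at B3LYP-D3(BJ)/def2-SVP in the gas phase. With the basis set exchanged, the same structures carry a barrier of 4.5 kcal/mol above the separated molecules, in electronic energy at B3LYP-D3(BJ)/6-31G(d)//B3LYP-D3(BJ)/def2-SVP in the gas phase. On that basis set with another functional, the same geometries carry a barrier of 9.9 kcal/mol above the separated molecules, in electronic energy at M06-2X/6-31G(d)//B3LYP-D3(BJ)/def2-SVP in the gas phase.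

Now the two sides of the step, taken as separate molecules. The geometry's own level has a -83.1 kcal/mol reaction energy between the separate, relaxed molecules of the two sides, in electronic energy at B3LYP-D3(BJ)/def2-SVP in the gas phase. With the exchanged basis set, the same geometries carry a -86.2 kcal/mol reaction energy between the separate, relaxed molecules of the two sides, in electronic energy at B3LYP-D3(BJ)/6-31G(d)//B3LYP-D3(BJ)/def2-SVP in the gas phase. With the other functional, those geometries carry a -90.2 kcal/mol reaction energy between the separate, relaxed molecules of the two sides, in electronic energy at M06-2X/6-31G(d)//B3LYP-D3(BJ)/def2-SVP in the gas phase.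

The barriers can now be set against the geometry's own level, in the same order of levels. For the exchanged basis set, going from B3LYP-D3(BJ)/def2-SVP to B3LYP-D3(BJ)/6-31G(d)//B3LYP-D3(BJ)/def2-SVP, in electronic energy in the gas phase, lowers the barrier, counted from the separated molecules, by 1.1 kcal/mol. And with the other functional, going from B3LYP-D3(BJ)/def2-SVP to M06-2X/6-31G(d)//B3LYP-D3(BJ)/def2-SVP, in electronic energy in the gas phase, raises the barrier, counted from the separated molecules, by 4.3 kcal/mol.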